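Two bonds have to be made in `C[c:6]1[n:11][n:1][cH:5][n:10][n:4]1.C[C:8](CO)=[CH2:3]>>C[C@@:6]12[N:11]=[N:1][C@@H:5]([N:10]=[N:4]1)[C@@:8](C)(CO)[CH2:3]2`: C6-C3 and C5-C8. As drawn, from left to right, this step is a Diels-Alder reaction of an azine with an alkene.

C6-C3 and C5-C8 are the only new connections between atoms, and no connection is cut outright. Everything else on the list of changes is a matter of bond order, so it pays to draw out both partners and go round them atom by atom.

The azine is `C[c:6]1[n:11][n:1][cH:5][n:10][n:4]1`, a six-membered ring of four nitrogens and two carbons. Going round the ring, the order is C6, N11, N1, C5, N10, N4. C6 carries a methyl group and C5 carries one hydrogen. The two ring carbons stand across the ring from each other, and each sits between two nitrogens: C6 between N4 and N11, C5 between N1 and N10.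

The alkene is `C[C:8](CO)=[CH2:3]`, and its carbon-carbon double bond is C3-C8. C3 is a methylene end with two hydrogens. C8 has no hydrogen and carries a methyl group and a hydroxymethyl group. The hydroxyl oxygen stands one carbon away from C8, and none of its bonds appear among the changes.

The labels pair the ends in one particular way. The methylene end C3 goes to C6, the ring carbon with the methyl group. C8, with its two groups, goes to C5, the ring carbon with the hydrogen.

Now the bond orders. C3-C8 drops to a single bond. In the ring, C6-N4, C6-N11, N1-C5 and N10-C5 each drop to a single bond, while N4-N10 and N11-N1 each rise to a double bond.

Nothing leaves in this step: every atom of both partners ends up in the product, `C[C@:8]1(CO)[CH2:3][C@:6]2(C)[N:11]=[N:1][C@H:5]1[N:10]=[N:4]2`. Drawn out in a notebook, it is a cage with C6 and C5 as its bridgeheads, joined by three bridges: N11 and N1, N4 and N10, and C3 and C8. C6 is bonded to its methyl group, N4, N11 and C3. C5 is bonded to its hydrogen, N1, N10 and C8. C8 now has four carbons on it: the methyl carbon, the hydroxymethyl carbon, C3 and C5. C3 is a methylene link between C6 and C8.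

A bond's progress is the share made of its change in Wiberg bond order from end to end of the path; the energies, electronic, in the gas phase, at B3LYP-D3(BJ)/def2-SVP, count from the complex of the two partners. This step's barrier is 15.4 kcal/mol and its reaction energy -14.2 kcal/mol. The saddle point has C6-C3 at 2.11 Å (bond order 0.40) and C5-C8 at 2.19 Å (bond order 0.33). There the two forming bonds have come 40% of their way on the mean; in its class, 210 steps computed alike, the median is 42% and eight of ten lie between 39% and 44%: this step lies at the lower edge of that span. These steps split at their median reaction energy, -7.0 kcal/mol: the more downhill half has its saddle points at a median of 41%, the other half at 43%: in this class the bonds have come less far at the saddle points of the more downhill steps; this step is of the more downhill half. Three classes, computed alike and ordered by their median reaction energies, each with that median and, behind it, the median of how far the bonds have come at its saddle points: 165 steps of the kind a Curtius rearrangement: -47.7 kcal/mol, 35%; 97 steps of the kind a transfer of two hydrogens from an amine borane to a carbonyl group: -15.3 kcal/mol, 38%; this step's own class, 210 steps: -7.0 kcal/mol, 42%. For steps of this kind the more reliable ωB97M-V/def2-TZVP puts the reaction energy about 6 kcal/mol lower than B3LYP-D3(BJ)/def2-SVP does, which would make it about -20 kcal/mol for this step. At ωB97M-V/def2-TZVP the median reaction energy for this step's class would be about -13 kcal/mol in place of -7.0 kcal/mol. At ωB97M-V/def2-TZVP the median reaction energy for the Curtius rearrangement would be about -56 kcal/mol in place of -47.7 kcal/mol.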